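`O=[C:3]=[CH:4]F.CC(C)[CH:7]=[O:8]>>CC(C)[C@H:7]1[C@H:4](F)[C:3](=O)[O:8]1`

`O=[C:3]=[CH:4]Cl.CC(C)[CH:7]=[O:8]>>CC(C)[C@@H:7]1[C@@H:4](Cl)[C:3](=O)[O:8]1`

One class holds both reactions shown: taken from left to right as drawn, either one is a [2+2] cycloaddition of a ketene with a carbonyl compound to a beta-lactone.

The single change between the two structures is the halogen on C4: fluorine in the fluoro member, chlorine in the chloro member. The left-hand side of each reaction holds two separate molecules. One is a ketene, in which C3 is double-bonded to C4 and C4 carries the halogen and a hydrogen. The other is an aldehyde, in which C7 is double-bonded to O8 and bears an isopropyl group. The right-hand side of each reaction is one molecule, a beta-lactone with a four-membered ring. Its ring atoms are C3, C4, C7 and O8. In both members, C4-C7 forms and C3-O8 forms. The C4-C3 bond drops to a single bond, and the C7-O8 bond drops to a single bond. The halogen stands on C4 on both sides, directly on an atom whose bonds change.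

The level B3LYP-D3(BJ)/def2-SVP and electronic energy are common to the four reaction energies; reactants and products keep their gas-phase structures, and the solvent model is applied to these in a single-point calculation; reaction energies are ranked with their signs, the more negative being the lower, and not ranked at 1.0 kcal/mol or less apart; both reaction energies are defined alike: the difference between the separate, relaxed molecules of the two sides, with the left-hand side subtracted.

In the gas phase, -44.5 kcal/mol is computed as the reaction energy of the fluoro member, -38.1 kcal/mol as that of the chloro member; the two differ by 6.4 kcal/mol, with the fluoro member the lower.

In a conductor-like polarizable continuum model of toluene the fluoro member shows a reaction energy of -44.7 kcal/mol, the chloro member one of -38.4 kcal/mol: a difference of 6.3 kcal/mol, and the fluoro member lies lower.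

The difference, the chloro member's reaction energy less the fluoro member's, is itself a reaction energy: that of a formal exchange, the chloro member's reaction run forwards and the fluoro member's run backwards.

The step from the gas phase to the conductor-like model of toluene changes the reaction energy of the fluoro member by -0.2 kcal/mol and that of the chloro member by -0.3 kcal/mol; the difference between the two changes by 0.1 kcal/mol, from +6.4 kcal/mol to +6.3 kcal/mol.

From 357 reactions of this class 461 pairs were formed and counted: this change of medium shifts a reaction energy by 0.2 kcal/mol and the difference within a pair by 0.2 kcal/mol, median sizes; in eight pairs out of ten the difference changes by at most 0.4 kcal/mol; ranking is possible in the gas phase for 393 pairs: in the conductor-like model of toluene the ranking comes out the same in 387, opposite in none, too close to call in 6; that count includes this pair.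

For a pair of the class that was not counted, no correction is applied: the difference in the gas phase is taken over in the conductor-like model of toluene, and eight times out of ten that misses by 0.4 kcal/mol or less; the lower member stays the lower in 387 of 393 pairs that can be ranked; for a single reaction energy the median shift, 0.2 kcal/mol, is not above the 0.2 kcal/mol by which a difference changes; the counts compare one setting with the other and give no verdict on the continuum model.

This pair's own difference changes by 0.1 kcal/mol between the two settings, within the rule's 0.4 kcal/mol; in the gas phase as in the conductor-like model of toluene, the lower reaction energy belongs to the fluoro member.

How often such an estimate holds was counted on some computed cases of the class; for further cases it may hold less often.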